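On the left of `CC(=O)OC[C:8](=[CH2:9])[CH2:1][O:7][S@@:3](C)=O>>CC(=O)OC[C:8]([CH2:9][S@:3](C)(=O)=[O:7])=[CH2:1]`, an acetoxymethyl group sits on C8, the alkene carbon that also bears the terminal methylene C9 and the saturated methylene C1; C1 carries O7, and O7 is joined to S3, which bears a methyl group and an oxo oxygen. As drawn, from left to right, this step is a [2,3] rearrangement of an allyl sulfinate to an allyl sulfone. C8 bears no hydrogen, and C1 and C9 each bear two. The reactant is a methyl sulfinate ester of an allylic alcohol, with a three-coordinate sulfur drawn in a defined configuration. The product is a methyl sulfone whose sulfur is attached to an allylic carbon, and that carbon is C9. On the product side, a new bond C9-S3 joins the methylene end to the sulfur. The C1-O7 bond is gone. C9-C8 drops to a single bond and C8-C1 rises to a double bond, which makes C1 the terminal methylene of the product alkene. O7-S3 rises to a double bond, and S3 in the product carries two oxo oxygens, its methyl group and C9. The energies are electronic, in the gas phase; reaction energies are differences between the reactant and the product, each at its lowest located minimum; the geometries come from B3LYP-D3(BJ)/def2-SVP and stay the same at both levels. This step's reaction energy is 2.4 kcal/mol at B3LYP-D3(BJ)/def2-SVP and -11.9 kcal/mol at B3LYP-D3(BJ)/def2-TZVP: the reaction energy shifts by -14.3 kcal/mol; the two levels give the reaction energy opposite signs. In this class, with 97 steps counted, the shift has its median at -14.5 kcal/mol; -15.4 kcal/mol to -13.2 kcal/mol holds eight of ten; this step is among those counted and lies inside that span. On a further step of the class, the reaction energy at B3LYP-D3(BJ)/def2-TZVP is estimated as the one at B3LYP-D3(BJ)/def2-SVP less 14.5 kcal/mol, give or take 1.3 kcal/mol (how far the span above reaches from its median); that margin is on the change of level alone. For this step the rule yields 2.4 kcal/mol less 14.5 kcal/mol, that is -12.1 kcal/mol, against -11.9 kcal/mol at B3LYP-D3(BJ)/def2-TZVP; the difference, 0.2 kcal/mol, is inside the margin.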